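`[CH:2]#[N+:4][CH2-:7].CN(C)/[CH:8]=[CH:9]/C#N`

Bonds C2-C9 and C7-C8 have to be made in `[CH:2]#[N+:4][CH2-:7].CN(C)/[CH:8]=[CH:9]/C#N>>CN(C)[C@H:8]1[CH2:7][N:4]=[CH:2][C@@H:9]1C#N`, and none is drawn as broken. The step drawn here, read from left to right, is a 1,3-dipolar cycloaddition of a nitrile ylide to an alkene.

What are the two molecules? The nitrile ylide is a chain of three heavy atoms. C2 carries one hydrogen and is joined by a triple bond to N4, which holds the formal positive charge. N4 is joined by a single bond to C7, a methylene end with the formal negative charge. The alkene has a double bond between C8 and C9, and each of these carbons carries one hydrogen. C8, the partner of C7, also bears the dimethylamino group, and C9, the partner of C2, bears the cyano group.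

What is new in the product? The two new bonds close a five-membered ring of C2, N4, C7, C8 and C9, in which the formal charges are gone. C9-C8 drops to a single bond, and a double bond now joins N4 to C2. C7 is a ring methylene, while C8 and C9 are drawn as stereocentres.

Barriers from the separated molecules, in electronic energy, in the gas phase, on geometries optimised at B3LYP-D3(BJ)/def2-SVP. This step's barrier reads 17.8 kcal/mol at B3LYP/def2-SVP and 9.9 kcal/mol at B3LYP-D3(BJ)/def2-SVP, a move by -7.9 kcal/mol. Over 105 steps of the class, computed alike, that change has a median of -7.1 kcal/mol; its middle eight tenths run from -8.1 kcal/mol to -6.3 kcal/mol: this step lies inside that span. What to allow for on a next step of this class computed alike: 1.0 kcal/mol around the barrier at B3LYP/def2-SVP with the class's median added, as in eight of ten or more of these steps. This step's own barriers, 17.8 kcal/mol at B3LYP/def2-SVP and 9.9 kcal/mol at B3LYP-D3(BJ)/def2-SVP, differ by 7.9 kcal/mol; the sum with the median, 10.7 kcal/mol, is 0.8 kcal/mol off, within the allowance. This step belongs to the 105 steps counted.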